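On seeing the structures, the forecaster pictured one cyclic hand-over between the two molecules. The forecaster reasoned that one nitrogen of the small partner would take the hydroxyl hydrogen while the other nitrogen would attack the methoxy oxygen. It reasoned that the nitroso group and a new bond from nitrogen to hydrogen should pay for what is given up. The forecaster judged that the two sides of the ledger should come close to balance, so the saddle point should stand in the middle of the path. For the height, the forecaster argued that a nitrogen with electrons to spare would have to attack an oxygen that has plenty of its own. It thought that this, with two bonds breaking while the hydrogen moves, should cost more than a plain proton transfer would. It expected the cost to stay under that of tearing the weak bond from nitrogen to oxygen apart on its own. For the geometry, the forecaster expected the new bond to the methoxy oxygen to be long and partial. The old bond of that oxygen was expected to be stretched away from its normal single-bond length.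

Who is who comes before any number: partner A is `C[O:2][N:3](C)[OH:5]`, which bears O2, N3, H5 and O5, and partner B is `[H]/[N:9]=[N:6]\[H]`, which bears N6 and N9. As drawn, the reaction is `C[O:2][N:3](C)[OH:5].[H]/[N:9]=[N:6]\[H]>>C[N:3]=[O:5].C[O:2][NH:6][NH2:9]`. N9-H5 forms and N6-O2 forms. H5-O5 breaks and O2-N3 breaks. The two products are `CN=O` and `CONN`. The reacting atoms form a ring of six atoms at the transition state.

How long are the two bonds at the methoxy oxygen in that ring? The bond that gives way starts with O2-N3 at 1.44 Å at the reactant end of the path, and the optimised saddle point has O2-N3 at 1.88 Å at the transition state. On this stretch, the forecast of 1.80 Å for O2-N3 came out 0.08 Å too short, which counts as a hit.

The bond that replaces it is found with N6-O2 at 2.13 Å, on its way to N6-O2 at 1.46 Å at the product end of the path. The blind forecast of 1.90 Å for N6-O2 at the transition state came out 0.23 Å too short.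

Where does the hydrogen stand? The same structure shows H5-O5 at 1.32 Å and N9-H5 at 1.19 Å.

How far has each bond come? A convention is needed here: the charges are IAO charges and the bond orders are of Wiberg's kind, in the IAO basis. For the hydrogen, H5-O5 has made 57% of its change in bond order at the transition state, and N9-H5 has made 56% of its change in bond order. At the methoxy oxygen, O2-N3 has made 46% of its change in bond order, while N6-O2 has made 31% of its change in bond order. Between the two new bonds, at the transition state, N9-H5 is further along than N6-O2. As for the course of the path, along the path the bonds change in one stage.

Where on the path does the saddle point lie? In the calculation, on average the four forming and breaking bonds stand at 48% of their change in bond order at the transition state. The position: the blind forecast that the transition state would be central holds: this is a central transition state.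

What does the reaction return? For the energies, the level is B3LYP-D3(BJ)/def2-SVP in the gas phase and the energies are given in electronic energy, unless something else is named; a barrier is counted from the complex of the two partners. The two ends of the path are separated by a reaction energy in electronic energy between the minima at the two ends of the path at B3LYP-D3(BJ)/def2-SVP in the gas phase that comes to 2.2 kcal/mol.

Which partner pays for reaching the ring? In the split of the energy, the electronic distortion energy of partner A at B3LYP-D3(BJ)/def2-SVP in the gas phase, 52.3 kcal/mol, is larger than that of partner B, 2.7 kcal/mol. Against that cost stands an electronic interaction energy of -31.0 kcal/mol between the two distorted partners at the transition state at B3LYP-D3(BJ)/def2-SVP in the gas phase.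

How high is the climb, then? Computed from the complex, it is a barrier in electronic energy above the complex of the two partners at B3LYP-D3(BJ)/def2-SVP in the gas phase that comes to 35.1 kcal/mol. Set against that number, the blind forecast of 33.0 kcal/mol for the barrier in electronic energy above the complex of the two partners at B3LYP-D3(BJ)/def2-SVP in the gas phase came out 2.1 kcal/mol too low. On the same geometries the more reliable ωB97M-V/def2-TZVP gives this step a barrier of 47.8 kcal/mol.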